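`C1CC1C1(C2CC2)C[C:4](=[O+:9][O-:6])C1`

C4-O6 has to form. C4-O9, drawn double in the reactant, drops to a single bond. Nothing has to break: O6 and O9 are joined on both sides of the arrow. The reaction as drawn is `C1CC1C1(C2CC2)C[C:4](=[O+:9][O-:6])C1>>C1CC1C1(C2CC2)C[C:4]2(C1)[O:6][O:9]2`.

The reactant is built on a four-membered ring. One ring carbon carries two cyclopropyl groups, and two methylene carbons link it to the ring carbon across from it. That carbon across the ring is C4. C4 has three neighbours in the reactant: the two methylene carbons and O9. O9 bears the formal plus charge, and O6, at the end of the chain, bears the formal minus charge.

The product holds no formal charges. It has a three-membered ring of one carbon and two oxygens, and this ring shares one carbon with the four-membered ring. That shared carbon is C4, which now has four neighbours, with O6 as the new one. O6 is bound to O9 alone on the left and to both O9 and C4 on the right. Each cyclopropyl group is drawn alike on both sides of the arrow.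

The step drawn here, read from left to right, is a closure of a carbonyl oxide to a dioxirane.

Energies and bond orders come in from here. Unless something else is named, barriers are counted from the minimum at the reactant end of the path and given in electronic energy, in the gas phase, at B3LYP-D3(BJ)/def2-SVP. Charges are IAO charges and bond orders are Wiberg bond orders in the IAO basis.

How high is the barrier of this step? The climb comes out as a barrier of 20.2 kcal/mol at B3LYP-D3(BJ)/def2-SVP in the gas phase, in electronic energy, above the minimum at the reactant end of the path. Beside it stands a barrier of 17.7 kcal/mol at ωB97M-V/def2-TZVP//B3LYP-D3(BJ)/def2-SVP in the gas phase, in electronic energy, above the minimum at the reactant end of the path.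

Where does the transition state lie? The transition state comes at 7% of the stretch of the path in which the bonds change.

How far has the bond change come at the transition state? Judged by how far the bond change has come at the transition state, 11% (under 40% early, over 60% late), the transition state is early; the per cent of the stretch says where it lies on the way, which is another measure.

The bond to look at here is C4-O6, between the ring carbon C4 and the oxygen O6. 7% into the stretch of the path in which the bonds change, the electronic energy at B3LYP-D3(BJ)/def2-SVP in the gas phase stands at 20.2 kcal/mol above the minimum at the reactant end of the path; C4-O6 is 1.99 Å long (bond order 0.35).

Where on the stretch does C4-O6 reach the midway mark of its change? C4-O6 is half changed at 40% of the stretch of the path in which the bonds change.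

Then take C4-O6 once more, with its length and its bond order. 73% into the stretch of the path in which the bonds change, the electronic energy at B3LYP-D3(BJ)/def2-SVP in the gas phase stands at 1.6 kcal/mol above the minimum at the reactant end of the path; C4-O6 is 1.60 Å long (bond order 0.80).

The path goes on beyond the point at 73% of that stretch: the energy there is still 22.9 kcal/mol above the minimum at the product end of the path. The calculation gives a reaction energy of -21.3 kcal/mol at B3LYP-D3(BJ)/def2-SVP in the gas phase, in electronic energy, between the minima at the two ends of the path.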